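What does the group on the diazo carbon do to the barrier when a diazo compound adds across this alkyne?

Let's begin with the methyl member as drawn: `C[CH:8]=[N+:3]=[N-:7].c1coc(C[C:5]#[CH:9])n1>>C[C@@H:8]1[N:3]=[N:7][CH:9]=[C:5]1Cc1ncco1`. In the alkyne, the terminal carbon C9 bears one hydrogen, and the internal carbon C5 bears a methylene arm ending in an oxazole ring. In the diazo partner, C8 is bonded to N3, and N3 is bonded to the terminal nitrogen N7. The alkyne is the same in all four members. The group on C8 is what varies: methyl in `C[CH:8]=[N+:3]=[N-:7]`, acetyl in `CC(=O)[CH:8]=[N+:3]=[N-:7]`, hydrogen in `[CH2:8]=[N+:3]=[N-:7]` and ethyl in `CC[CH:8]=[N+:3]=[N-:7]`. Methyl and ethyl join C8 through a saturated carbon, acetyl joins it through a carbonyl carbon, and hydrogen brings no carbon at all.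

In every member two bonds form, C8-C5 and N7-C9, C8-N3 drops to a single bond, and C5-C9 drops from a triple to a double bond. The reacting atoms form a ring of five atoms at the transition state. The varied group and the methylene arm sit on the two ends of C8-C5.

Someone working from the structures alone would weigh two things. The forecaster reasoned that an alkyl group would act as a mild donor and would lift the occupied orbital of the dipole, which should ease the reaction slightly. The forecaster judged that contact with the arm on C5 would outweigh this gain, and that the hydrogen member would have the lowest barrier. The forecaster expected that the ethyl member would lie just above the methyl member because its extra carbon would add contact near C8-C5. The forecaster reasoned that the acetyl carbonyl would spread the negative charge of the dipole onto oxygen and would steady the reactant. The forecaster expected that this gain would have to be given up as C8 rehybridized, and that the acetyl member would have the highest barrier by a clear margin.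

Now for numbers: the level is ωB97M-V/def2-TZVP//B3LYP-D3(BJ)/def2-SVP in the gas phase, the energies are given in electronic energy and a barrier is counted from the separated molecules, unless something else is named. Turning to the barriers, the blind forecast that the barriers would rise in the order the hydrogen member, the methyl member, the ethyl member and the acetyl member does not hold: in rising order of the barrier in electronic energy above the separated molecules at ωB97M-V/def2-TZVP//B3LYP-D3(BJ)/def2-SVP in the gas phase: the ethyl member, 12.2 kcal/mol, and the methyl member, 12.6 kcal/mol, about the same; the hydrogen member, 16.0 kcal/mol, and the acetyl member, 16.9 kcal/mol, about the same. Across the four members the calculation gives a range of 4.7 kcal/mol between the lowest and the highest value of the barrier in electronic energy above the separated molecules at ωB97M-V/def2-TZVP//B3LYP-D3(BJ)/def2-SVP in the gas phase in the series.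

Next comes the energy of the whole reaction: in rising order of the reaction energy in electronic energy between the separate, relaxed molecules of the two sides at ωB97M-V/def2-TZVP//B3LYP-D3(BJ)/def2-SVP in the gas phase: the ethyl member, -60.8 kcal/mol, and the methyl member, -60.4 kcal/mol, about the same; the hydrogen member, -57.9 kcal/mol; the acetyl member, -52.6 kcal/mol. Does the reaction energy go along with the barrier here?

Among the four members, in every pair that differs in both, the lower barrier in electronic energy above the separated molecules at ωB97M-V/def2-TZVP//B3LYP-D3(BJ)/def2-SVP in the gas phase goes with the lower reaction energy between the separate, relaxed molecules of the two sides.

Now the charges. Here by bond order is meant the Wiberg bond order in the IAO basis, by charge the IAO charge, at B3LYP-D3(BJ)/def2-SVP. In rising order of the charge on C8 at the transition state: the hydrogen member, -0.30 e; the acetyl member, -0.17 e; the ethyl member, -0.13 e, and the methyl member, -0.13 e, about the same. Does the charge on C8 go along with the barrier?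

Among the four members, in every pair that differs in both, the lower barrier in electronic energy above the separated molecules at ωB97M-V/def2-TZVP//B3LYP-D3(BJ)/def2-SVP in the gas phase goes with the less negative charge on C8 at the transition state.

Now the distance C8-C5. The optimised structures have C8-C5 at 2.28 Å at the transition state of the methyl member and C8-C5 at 2.24 Å at the transition state of the acetyl member. Beside these stand C8-C5 at 2.22 Å at the transition state of the hydrogen member and C8-C5 at 2.27 Å at the transition state of the ethyl member. Does that distance go along with the barrier?

Among the four members, in every pair that differs in both, the lower barrier in electronic energy above the separated molecules at ωB97M-V/def2-TZVP//B3LYP-D3(BJ)/def2-SVP in the gas phase goes with the longer C8-C5 distance at the transition state; in one further pair the barrier differs though that distance does not.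

Now the position of the saddle point on the path. The transition state is early in all four members. The two forming bonds have made 26% of their change in bond order on average at the transition state of the methyl member, while the two forming bonds have made 29% of their change in bond order on average at the transition state of the acetyl member. How evenly do the two bonds form? In rising order of the synchronicity at the transition state: the hydrogen member, 0.85, and the ethyl member, 0.89, and the methyl member, 0.89, about the same; the acetyl member, 0.97. C8-C5 and N7-C9 are about equally far along at the transition state of the acetyl member.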